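Student: How do I read this step between `[CH2-]/[NH+]=N/C` and `CC1(O)CC1`, and how far along is each bond at the saddle point?

Tutor: Look at what is drawn. In `C/[N:6]=[NH+:5]/[CH2-:1]` the three reacting atoms sit in a row. C1 is a methylene carbon with a formal negative charge, N5 carries a hydrogen and a formal positive charge, and N6 bears a methyl group. In `C[C:8]1(O)C[CH2:2]1` the ring has three carbons. C8 carries a methyl group and a hydroxyl group, while C2 is a plain ring methylene. The product `C[N:6]1[NH:5][CH2:1][C:8](C)(O)C[CH2:2]1` is a six-membered ring holding both nitrogens. Setting the pictures side by side, C8-C1 forms, C2-N6 forms, and C8-C2 breaks. The third ring carbon stays bonded to C8 and C2 on both sides. At the transition state the reacting atoms C1, N5, N6, C2 and C8 make a ring of five atoms.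

What is open? How long are the three bonds at the saddle point? Which of the two new bonds has come further, the one at the substituted C8 or the one at the methylene C2? How high is the barrier?

The RGD1 data set reports no path followed from this saddle point at a DFT level; it assigned the saddle point to this reaction with a trained classifier. The saddle point and the energies are the set's: electronic energies at B3LYP-D3/TZVP in the gas phase, each side as the set optimised it, each molecule on its own. Ours, at B3LYP-D3(BJ)/def2-SVP on the set's geometries, are the bond orders (Wiberg, IAO basis) and the IAO charges.

The optimised saddle point has lengths of 2.40 Å for C8-C1 and 2.41 Å for C2-N6 and 2.14 Å for C8-C2 at the transition state. On the two new bonds, C2-N6 and C8-C1 are about equally far along at the transition state: C8-C1 has made 32% of its change in bond order at the transition state, and C2-N6 has made 32% of its change in bond order. For the ring bond, C8-C2 has made 51% of its change in bond order. Overall, the saddle point is early.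

Now the energies. The climb comes out as a barrier above the separate reactants that comes to 50.9 kcal/mol. Comparing the two sides, the calculation gives a -59.8 kcal/mol reaction energy. For the back reaction there is a reverse barrier above the product that comes to 110.6 kcal/mol.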